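Bromine on one alkene, and an ether oxygen tying that alkene to an allyl arm: that is what sits around the reacting atoms in `Br/[CH:6]=[CH:8]\[O:3][CH2:4][CH:2]=[CH2:7]>>Br[C@@H:6]([CH2:7][CH:2]=[CH2:4])[CH:8]=[O:3]`. Take the left side. O3 is the ether oxygen. On one side it carries C8, which is double-bonded to C6, and C6 bears the bromine. Bromine and O3 stand on the same side of that double bond. On the other side O3 carries the methylene C4, then comes C2, then the terminal methylene C7 of the second double bond. Each of C6, C8 and C2 carries one hydrogen. Walk the chain from C6 to C7 and you pass C8, O3, C4 and C2: six atoms, with a double bond near each end and the oxygen in between.

Any chemist who makes these compounds reads this as a Claisen rearrangement. The two ends of the chain get joined: C6-C7 forms. The link to the oxygen on the allyl side goes: O3-C4 breaks. In the same step, C8-O3 rises to a double bond and C4-C2 rises to a double bond, while C6-C8 drops to a single bond and C2-C7 drops to a single bond. The right side of the arrow shows the result. C8 and O3 are now an aldehyde group, and C4 is the methylene end of a new terminal alkene. C6 carries hydrogen, bromine, the aldehyde carbon C8 and the allyl arm through C7. Those are four different groups, and the product is drawn with one configuration at that carbon. At the saddle point the six reacting atoms form a ring, a chair. How high is the barrier to get there?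

Energies are electronic, at B3LYP-D3(BJ)/def2-SVP; the barrier is counted from the minimum at the reactant end of the path; each number in a solvent rests on single points at the gas-phase geometries and is set against the gas phase; 0.5 kcal/mol or less counts as about the same. For this rearrangement the calculation finds a barrier of 26.9 kcal/mol in the gas phase. The bromine stays on C6 on both sides of the arrow. In the conductor-like model acetonitrile lowers the barrier by 0.6 kcal/mol and toluene lowers it by 0.3 kcal/mol: the second counts as about the same as in the gas phase. O3 likewise stays attached to C8 on both sides. In SMD acetonitrile lowers the barrier by 0.5 kcal/mol and toluene lowers it by 0.4 kcal/mol: both count as about the same as in the gas phase. C2 stands in the middle of the allyl arm in both drawn structures. Which of the two continuum models is used, the conductor-like one or SMD, moves the barrier by no more than 0.5 kcal/mol for either solvent. By charge is meant the IAO charge. The labelled atoms are the six of the chain as drawn, the alkene carbons C6 and C8, the oxygen O3, the methylene C4, and C2 and C7 of the allyl arm, and at them C6-C7 forms, O3-C4 breaks, C8-O3 rises to a double bond, C4-C2 rises to a double bond, C6-C8 drops to a single bond and C2-C7 drops to a single bond. At the transition state the labelled atoms bear 0.18 e more charge, signs aside, than at the reactant end of the path. Of every 100 steps computed alike whose labelled atoms bear over 0.10 e more charge, signs aside, at the transition state, acetonitrile in the conductor-like model lowers the barrier in 64, leaves it about the same in 20 and raises it in 16: this step is one of the 64 with the lower barrier; in SMD acetonitrile leaves this step's barrier about the same.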